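`C/[CH:1]=[CH:7]\[C:4](N)(N)[C:6](=O)O`

One bond has to be made, C6-C1, and one has to be broken, C4-C6. In the reactant `C/[CH:1]=[CH:7]\[C:4](N)(N)[C:6](=O)O` the carboxyl carbon C6 is attached to C4, the carbon that also carries the two amino groups. C4 is joined to the alkene carbon C7, and C7 is joined by a double bond to C1, which bears the methyl group. In the product `C[C@@H:1]([C:6](=O)O)[CH:7]=[C:4](N)N` the carboxyl group stands on C1, and the double bond lies between C7 and C4. C7-C1 drops to a single bond. C4-C7 rises to a double bond. The carboxyl group thus moves from one end of the three-carbon unit C4, C7, C1 to the other end, while the two amino groups stay on C4 and the methyl group stays on C1. At the transition state the reacting atoms C6, C4, C7 and C1 form a ring of four atoms.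

Three questions are open. Is C6 released by C4 and taken up by C1 in one motion, or one after the other? Where on the path does the transition state lie? How high is the barrier?

Two conventions are needed to follow the path: bond orders are Wiberg bond orders in the IAO basis, and the level is B3LYP-D3(BJ)/def2-SVP in the gas phase and the energies are given in electronic energy, unless something else is named; a barrier is counted from the minimum at the reactant end of the path.

The path is followed from the reactant end. The thing to look at is the carboxyl carbon C6 and its distances to its old partner C4 and its new partner C1. In the calculation, 25% into the stretch of the path in which the bonds change, the electronic energy at B3LYP-D3(BJ)/def2-SVP in the gas phase stands at 43.5 kcal/mol above the minimum at the reactant end of the path; C6-C1 is 2.72 Å long (bond order 0.12), C4-C6 is 2.00 Å long (0.50).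

The position of the top of the profile comes next: the transition state comes at 39% of the stretch of the path in which the bonds change. The climb to it is a barrier in electronic energy above the minimum at the reactant end of the path at B3LYP-D3(BJ)/def2-SVP in the gas phase that comes to 56.4 kcal/mol. A single-point energy on the same geometries yields a barrier in electronic energy above the minimum at the reactant end of the path at ωB97M-V/def2-TZVP//B3LYP-D3(BJ)/def2-SVP in the gas phase that comes to 64.7 kcal/mol.

Beyond the top the same two distances from C6 are read again, now with attention to how much bonding C6 keeps to either carbon. Here, 49% into the stretch of the path in which the bonds change, the electronic energy at B3LYP-D3(BJ)/def2-SVP in the gas phase stands at 53.5 kcal/mol above the minimum at the reactant end of the path; C6-C1 is 2.40 Å long (bond order 0.22), C4-C6 is 2.25 Å long (0.11).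

What remains is the question of sequence for the two bonds to C6. The bond orders along the whole stretch settle it: along the path C6-C1 lags behind C4-C6.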